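I look at the step as drawn: `COC(=O)c1ccc(/[CH:4]=[CH:2]/[CH2:3][Se@:5](C)=[O:1])cc1>>COC(=O)c1ccc([C@@H:4]([CH:2]=[CH2:3])[O:1][Se:5]C)cc1`. C4 carries the aryl ring, and the ester group stands para on that ring. C4 is joined to C2 by the double bond. C3 is a methylene group between C2 and Se5. Se5 bears a methyl group and O1. That methyl group stays on Se5 on both sides of the arrow.

Now I commit to the bonds. C4-O1 forms. C3-Se5 breaks. C2-C3 rises to a double bond. C4-C2 drops to a single bond. Se5-O1 drops to a single bond. At the transition state O1, Se5, C3, C2 and C4 form a ring of five atoms.

As drawn, from left to right, this step is a [2,3]-sigmatropic rearrangement of an allylic sulfoxide or selenoxide (the Mislow-Evans type).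

What would the structures promise before any number? The forecaster reasoned that C4 would take on partial positive charge in the transition state. It reasoned that the aryl ring would spread that charge and ease the barrier. The forecaster expected the ester group to blunt this help a little. The forecaster judged the selenium-oxygen bond weak and polar. It expected the swap for a strong carbon-oxygen bond to be clearly downhill.

I need one convention before any energy. What follows is electronic energy at ωB97M-V/def2-TZVP on geometries from B3LYP-D3(BJ)/def2-SVP in the gas phase, with each barrier counted from the reactant at its lowest located minimum, wherever nothing else is named. The climb from the reactant to the saddle point is a barrier that comes to 18.1 kcal/mol in electronic energy above the reactant at its lowest located minimum at ωB97M-V/def2-TZVP//B3LYP-D3(BJ)/def2-SVP in the gas phase. The blind forecast of 13.0 kcal/mol for the barrier in electronic energy above the reactant at its lowest located minimum at ωB97M-V/def2-TZVP//B3LYP-D3(BJ)/def2-SVP in the gas phase proved 5.1 kcal/mol too low.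

Where does the count start? A second start lies at the minimum at the reactant end of the path. From there I get a barrier that comes to 16.9 kcal/mol in electronic energy above the minimum at the reactant end of the path at ωB97M-V/def2-TZVP//B3LYP-D3(BJ)/def2-SVP in the gas phase.

Next I keep the structures and change the level. One set of structures, the saddle point and the minima on both sides as optimised at B3LYP-D3(BJ)/def2-SVP, gives a barrier in electronic energy above the reactant at its lowest located minimum in the gas phase of 9.1 kcal/mol at B3LYP-D3(BJ)/def2-SVP, 9.7 kcal/mol at B3LYP-D3(BJ)/6-31G(d), 16.6 kcal/mol at ωB97X-D/def2-SVP, 19.7 kcal/mol at ωB97X-D/def2-TZVP and 18.1 kcal/mol at ωB97M-V/def2-TZVP. I take the shifts one by one, each against the level of the geometry. First, going from B3LYP-D3(BJ)/def2-SVP to B3LYP-D3(BJ)/6-31G(d)//B3LYP-D3(BJ)/def2-SVP, in electronic energy in the gas phase, moves the barrier, counted from the reactant at its lowest located minimum, by 0.6 kcal/mol: the two values count as about the same. Second, going from B3LYP-D3(BJ)/def2-SVP to ωB97X-D/def2-SVP//B3LYP-D3(BJ)/def2-SVP, in electronic energy in the gas phase, raises the barrier, counted from the reactant at its lowest located minimum, by 7.5 kcal/mol. Third, going from B3LYP-D3(BJ)/def2-SVP to ωB97X-D/def2-TZVP//B3LYP-D3(BJ)/def2-SVP, in electronic energy in the gas phase, raises the barrier, counted from the reactant at its lowest located minimum, by 10.6 kcal/mol.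

Where does the step lead? I go to the product now. The product end shows a -11.7 kcal/mol reaction energy in electronic energy between the reactant and the product, each at its lowest located minimum at ωB97M-V/def2-TZVP//B3LYP-D3(BJ)/def2-SVP in the gas phase. On this end point, the blind forecast of -16.0 kcal/mol for the reaction energy in electronic energy between the reactant and the product, each at its lowest located minimum at ωB97M-V/def2-TZVP//B3LYP-D3(BJ)/def2-SVP in the gas phase proved 4.3 kcal/mol too low. The path itself has a -13.0 kcal/mol reaction energy in electronic energy between the minima at the two ends of the path at ωB97M-V/def2-TZVP//B3LYP-D3(BJ)/def2-SVP in the gas phase. The same path also has a -14.5 kcal/mol reaction energy in electronic energy between the minima at the two ends of the path at B3LYP-D3(BJ)/def2-SVP in the gas phase.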